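In `c1ccc([C:9]#[N+:1][CH2-:8])cc1.c1coc([C:2]#[CH:6])c1>>c1ccc([C:9]2=[N:1][CH2:8][C:2](c3ccco3)=[CH:6]2)cc1`, a phenyl ring is bonded to C9 and a furan ring to C2, the latter attached through the ring carbon next to the furan oxygen. As drawn, from left to right, this step is a 1,3-dipolar cycloaddition of a nitrile ylide to an alkyne. In the ylide `[CH2-:8][N+:1]#[C:9]c1ccccc1`, the reacting chain runs from C9 through N1 to C8. C9 carries the phenyl ring and is triply bonded to N1, which bears the formal positive charge, while C8 is a methylene end with the formal negative charge. In the alkyne `[CH:6]#[C:2]c1ccco1`, C2 and C6 share the triple bond; C6 is the terminal carbon with one hydrogen, and C2 is the carbon that carries the furan ring. Each end of the ylide meets one end of the alkyne. The new bond C9-C6 joins the phenyl-bearing carbon to the terminal alkyne carbon, and the new bond C8-C2 joins the methylene end to the furan-bearing carbon. C6-C2 drops to a double bond. The carbon-nitrogen triple bond of the ylide appears as a double bond in the product, and both formal charges are gone. New in the product `[CH:6]1=[C:2](c2ccco2)[CH2:8][N:1]=[C:9]1c1ccccc1` is a five-membered ring of four carbons and one nitrogen, in which C9 bears the phenyl ring, C2 the furan ring, C6 one hydrogen and C8 two hydrogens. Counted from the separated molecules: electronic energies, gas phase, geometries from B3LYP-D3(BJ)/def2-SVP throughout. The barrier of this step: 2.8 kcal/mol at B3LYP-D3(BJ)/def2-SVP; 5.9 kcal/mol at ωB97M-V/def2-TZVP; the move, +3.1 kcal/mol. The class's own record, 143 steps computed alike: a median move of +2.8 kcal/mol, eight of ten from +2.2 kcal/mol to +3.5 kcal/mol: this step lies inside that span. For a next step of this class computed alike, add the class's median to its barrier at B3LYP-D3(BJ)/def2-SVP and allow 0.7 kcal/mol either way for the barrier at ωB97M-V/def2-TZVP: it held in eight of ten or more of these steps. With nothing added this step's barriers at B3LYP-D3(BJ)/def2-SVP and at ωB97M-V/def2-TZVP lie 3.1 kcal/mol apart; once the median is added the distance is 0.3 kcal/mol (the sum: 5.6 kcal/mol): within the allowance. This step is one of the 143 steps counted.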